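The forecaster saw the drawn structures, the list of bonds that change, the level of theory and the medium. It saw no energy, no length and no bond order from the calculation. The reactant is `C=CNC(=O)NC`, a urea that carries a vinyl group on one nitrogen and a methyl group on the other. With labels it reads `C=[CH:1][NH:5][C:3](=O)[NH:4]C`. C1 is the vinyl carbon bonded to N5, C3 is the carbonyl carbon, and N4 is the nitrogen that bears the methyl group. The products are `C=[CH:1][NH:4]C` and `[NH:5]=[C:3]=O`. To get there, N4-C1 forms, N5-C1 breaks and N4-C3 breaks, while N5 stays on C3 and leaves with the carbonyl group. The reacting atoms C1, N5, C3 and N4 form a ring of four atoms at the transition state.

From these structures the forecaster reasoned that a shift through four centres would be intrinsically costly. The lone pair on N4 would have to add to C1, and the forecaster judged this carbon to be electron-rich through its place in an enamine-type system, probably mistakenly, since donation from nitrogen enriches the terminal vinyl carbon instead. The forecaster argued that the loss of N4-C3 would be expensive, since amide-type conjugation with the carbonyl group was thought to stabilise that bond. Some help was expected from the carbonyl oxygen, which should take up electron density as C3 becomes the central carbon of a cumulene. The forecaster thought that the planar vinyl group would let N4 approach C1 readily. It reasoned that no easy polarised channel would open, and that the gas phase would offer nothing to stabilise separated charge. These arguments were what the forecaster assumed when it set its value for the barrier. For the geometry, the forecaster pictured the products as lying above the urea, so the saddle point should come past the midpoint of the path. The new bond to C1 was accordingly expected to be already fairly short and the old bond from C1 to N5 clearly stretched.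

The geometry of the optimised saddle point comes before the energies. The bond that forms starts from a nonbonded pair of atoms and ends as N4-C1 at 1.36 Å at the product end of the path; between the two, the saddle point has N4-C1 at 1.66 Å at the transition state. For this distance, the forecast of 1.80 Å for N4-C1 came out 0.14 Å too long, which counts as a hit. The bond from the vinyl carbon to the departing nitrogen begins as N5-C1 at 1.39 Å at the reactant end of the path, and the saddle point shows N5-C1 at 1.74 Å at the transition state. The forecast of 1.95 Å for N5-C1 came out 0.21 Å too long. The third bond of the ring that changes as drawn begins as N4-C3 at 1.37 Å at the reactant end of the path and is found as N4-C3 at 1.54 Å at the transition state.

Lengths alone do not say how far each bond has come, and bond orders serve for that question. Throughout, charges are IAO charges and bond orders are Wiberg bond orders in the IAO basis, at B3LYP-D3(BJ)/def2-SVP. On this measure N4-C1 has made 56% of its change in bond order at the transition state, and N5-C1 has made 48% of its change in bond order. For the urea bond, N4-C3 has made 34% of its change in bond order. The fourth edge of the ring appears as N5-C3 with a bond order of 1.40. Over the whole set, the three forming and breaking bonds have made 46% of their change in bond order on average. As to where the saddle point lies along the path, the blind forecast that the transition state would be late does not hold: the transition state is central.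

The energies remain. As a convention, the level is ωB97M-V/def2-TZVP//B3LYP-D3(BJ)/def2-SVP in the gas phase and the energies are given in electronic energy, unless something else is named; a barrier is counted from the minimum at the reactant end of the path. The two ends of the path are separated by a reaction energy in electronic energy between the minima at the two ends of the path at ωB97M-V/def2-TZVP//B3LYP-D3(BJ)/def2-SVP in the gas phase that comes to 16.4 kcal/mol. The geometry level itself yields a barrier of 70.8 kcal/mol in electronic energy above the minimum at the reactant end of the path at B3LYP-D3(BJ)/def2-SVP in the gas phase. A single-point evaluation gives a barrier of 69.9 kcal/mol in electronic energy above the minimum at the reactant end of the path at M06-2X/def2-TZVP//B3LYP-D3(BJ)/def2-SVP in the gas phase. The reference functional returns a barrier of 68.3 kcal/mol in electronic energy above the minimum at the reactant end of the path at ωB97M-V/def2-TZVP//B3LYP-D3(BJ)/def2-SVP in the gas phase. Against this value, the blind forecast of 57.0 kcal/mol for the barrier in electronic energy above the minimum at the reactant end of the path at ωB97M-V/def2-TZVP//B3LYP-D3(BJ)/def2-SVP in the gas phase came out 11.3 kcal/mol too low.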